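`C=C/[CH:7]=[N+:1](/C)[O-:8].N#CC[CH:5]=[CH2:3]`

Let us draw the ring of atoms in which the bonds change: N1, C7, C5, C3 and O8, five atoms closed into a loop at the saddle point, in the exo arrangement. Three of them come from `C=C/[CH:7]=[N+:1](/C)[O-:8]`, where C7 is doubly bonded to the positively charged N1 and N1 carries the negatively charged O8. C7 also bears a vinyl group, and N1 a methyl group. The other two come from `N#CC[CH:5]=[CH2:3]`, whose terminal methylene C3 is doubly bonded to C5, and C5 carries the methylene group that holds the cyano group.

What has to happen is plain from the drawing. C7-C5 forms and O8-C3 forms. C7-N1 drops to a single bond, and C5-C3 drops to a single bond. What we get is `C=C[C@@H:7]1[N:1](C)[O:8][CH2:3][C@@H:5]1CC#N`, a saturated ring in which the formal charges on nitrogen and oxygen are gone, with the vinyl group on C7 next to the cyanomethyl group on C5.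

We have one set of structures for this step: the saddle point and the minima on both sides were optimised at B3LYP-D3(BJ)/def2-SVP, and every other level we look at is a single point on those structures. Now the questions for the board. How high is the climb from the two free molecules to this saddle point? How much energy is set free once the ring is closed? And how does each of these numbers differ when we exchange the basis set, or the level as a whole?

A word on our conventions: energies are given in electronic energy at B3LYP-D3(BJ)/def2-SVP in the gas phase, unless something else is named, and a barrier is counted from the separated molecules. At the geometry's own level we write down a barrier of 10.8 kcal/mol in electronic energy above the separated molecules at B3LYP-D3(BJ)/def2-SVP in the gas phase. For the whole step the same calculation yields a -23.2 kcal/mol reaction energy in electronic energy between the separate, relaxed molecules of the two sides at B3LYP-D3(BJ)/def2-SVP in the gas phase.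

We keep the name of the functional and exchange the basis set. The single points then give a barrier of 16.2 kcal/mol in electronic energy above the separated molecules at B3LYP-D3(BJ)/def2-TZVP//B3LYP-D3(BJ)/def2-SVP in the gas phase. As for the shift, set against B3LYP-D3(BJ)/def2-SVP, B3LYP-D3(BJ)/def2-TZVP//B3LYP-D3(BJ)/def2-SVP raises the barrier, counted from the separated molecules, by 5.4 kcal/mol, both in electronic energy in the gas phase. Beside it we note a -16.0 kcal/mol reaction energy in electronic energy between the separate, relaxed molecules of the two sides at B3LYP-D3(BJ)/def2-TZVP//B3LYP-D3(BJ)/def2-SVP in the gas phase.

Next on the board comes a barrier of 15.7 kcal/mol in electronic energy above the separated molecules at M06-2X/def2-TZVP//B3LYP-D3(BJ)/def2-SVP in the gas phase. Here, set against B3LYP-D3(BJ)/def2-SVP, M06-2X/def2-TZVP//B3LYP-D3(BJ)/def2-SVP raises the barrier, counted from the separated molecules, by 4.9 kcal/mol, both in electronic energy in the gas phase. The closing of the ring comes out as a -26.8 kcal/mol reaction energy in electronic energy between the separate, relaxed molecules of the two sides at M06-2X/def2-TZVP//B3LYP-D3(BJ)/def2-SVP in the gas phase.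

One level remains, and for it we find a barrier of 9.4 kcal/mol in electronic energy above the separated molecules at PBE0-D3(BJ)/def2-SVP//B3LYP-D3(BJ)/def2-SVP in the gas phase. Its entry for the whole step is a -30.4 kcal/mol reaction energy in electronic energy between the separate, relaxed molecules of the two sides at PBE0-D3(BJ)/def2-SVP//B3LYP-D3(BJ)/def2-SVP in the gas phase. For the shift in the climb, set against B3LYP-D3(BJ)/def2-SVP, PBE0-D3(BJ)/def2-SVP//B3LYP-D3(BJ)/def2-SVP lowers the barrier, counted from the separated molecules, by 1.4 kcal/mol, both in electronic energy in the gas phase.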